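Two bonds define the step `c1coc(/[CH:1]=[CH:3]/[CH2:4][SiH3:6])c1>>c1coc([C@@H:1]([SiH3:6])[CH:3]=[CH2:4])c1`: Si6-C4 breaks and Si6-C1 forms. The step drawn here, read from left to right, is a 1,3-silyl shift of an allylsilane. In the reactant the silyl group stands on C4, the methylene end of the chain, while C1 carries the furan ring and is joined to C3 by a double bond. In the product C1 bears both the furan ring and the silyl group, and C3 and C4 make up a terminal vinyl group. The silyl group thus passes between the two ends of a three-carbon unit. In the same step, C4-C3 rises to a double bond and C3-C1 drops to a single bond.

The drawings alone give no price for this shift. How high is the saddle point between the two structures? From which point on the energy surface is that height counted? And how far does the number move when the level of theory changes?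

Barriers are counted from the reactant at its lowest located minimum; unless something else is named they are given in electronic energy, in the gas phase, at ωB97M-V/def2-TZVP//B3LYP-D3(BJ)/def2-SVP. The calculation gives a 47.9 kcal/mol barrier in electronic energy above the reactant at its lowest located minimum at ωB97M-V/def2-TZVP//B3LYP-D3(BJ)/def2-SVP in the gas phase. The path through the saddle point also ends in a minimum on the reactant side, and that minimum is a starting point of its own. The second count comes to a 47.9 kcal/mol barrier in electronic energy above the minimum at the reactant end of the path at ωB97M-V/def2-TZVP//B3LYP-D3(BJ)/def2-SVP in the gas phase.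

The level of theory is the next thing to vary. The geometries stay as they are, and only the energy evaluated on them is replaced. On the geometries optimised at B3LYP-D3(BJ)/def2-SVP, the saddle point's and those of the minima on both sides, the barrier in electronic energy above the reactant at its lowest located minimum in the gas phase comes to 48.6 kcal/mol at B3LYP-D3(BJ)/def2-SVP, 46.3 kcal/mol at PBE0-D3(BJ)/def2-SVP, 50.3 kcal/mol at ωB97X-D/6-311+G(d,p), 48.7 kcal/mol at ωB97X-D/def2-TZVP and 47.9 kcal/mol at ωB97M-V/def2-TZVP. Each of these values can also be read against the level that produced the geometries. For the first pairing, in electronic energy in the gas phase, the change from B3LYP-D3(BJ)/def2-SVP to PBE0-D3(BJ)/def2-SVP//B3LYP-D3(BJ)/def2-SVP lowers the barrier, counted from the reactant at its lowest located minimum, by 2.3 kcal/mol. For the second, in electronic energy in the gas phase, the change from B3LYP-D3(BJ)/def2-SVP to ωB97X-D/6-311+G(d,p)//B3LYP-D3(BJ)/def2-SVP raises the barrier, counted from the reactant at its lowest located minimum, by 1.7 kcal/mol. For the third, in electronic energy in the gas phase, the change from B3LYP-D3(BJ)/def2-SVP to ωB97X-D/def2-TZVP//B3LYP-D3(BJ)/def2-SVP moves the barrier, counted from the reactant at its lowest located minimum, by 0.1 kcal/mol, which counts as about the same.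

What remains is where the path ends, at the isomer with silicon on C1 and a terminal vinyl group. The shift has an 8.1 kcal/mol reaction energy in electronic energy between the minima at the two ends of the path at B3LYP-D3(BJ)/def2-SVP in the gas phase. The shift has a 5.7 kcal/mol reaction energy in electronic energy between the minima at the two ends of the path at ωB97M-V/def2-TZVP//B3LYP-D3(BJ)/def2-SVP in the gas phase.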